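`CN(C)[C@H]1[C@H](C=O)[C@@H:2]2[C:3](=O)[O:1][C@H:8]1[CH:4]=[CH:5]2`

We have two bonds to break, C2-C3 and C8-O1, in `CN(C)[C@H]1[C@H](C=O)[C@@H:2]2[C:3](=O)[O:1][C@H:8]1[CH:4]=[CH:5]2>>O=[C:3]=[O:1].CN(C)[C@H]1[C@H](C=O)[CH:2]=[CH:5][CH:4]=[CH:8]1`. Along the way C5-C4 drops to a single bond, C2-C5 rises to a double bond, C4-C8 rises to a double bond, and O1-C3 rises to a double bond. On the left we count one bicyclic molecule; on the right, a six-membered ring with two carbon-carbon double bonds, and carbon dioxide. The step drawn here, read from left to right, is a retro-Diels-Alder loss of carbon dioxide from the bicyclic adduct of a 2-pyrone and an alkene.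

How high is the saddle point between these two ends? And how does that one height read in each kind of energy, at each level, in each medium?

Let us fix our terms: the level is ωB97M-V/def2-TZVP//B3LYP-D3(BJ)/def2-SVP in the gas phase and the energies are given in electronic energy, unless something else is named; a barrier is counted from the reactant at its lowest located minimum. In the calculation, our starting number is a 37.4 kcal/mol barrier above the reactant at its lowest located minimum, in electronic energy at ωB97M-V/def2-TZVP//B3LYP-D3(BJ)/def2-SVP in the gas phase.

Now we walk through the kinds of energy, one at a time. With zero-point energy in, the saddle point stands at a 34.8 kcal/mol barrier above the reactant at its lowest located minimum, in electronic energy with zero-point energy at ωB97M-V/def2-TZVP//B3LYP-D3(BJ)/def2-SVP in the gas phase. In enthalpy we write a 35.3 kcal/mol barrier above the reactant at its lowest located minimum, in enthalpy at ωB97M-V/def2-TZVP//B3LYP-D3(BJ)/def2-SVP in the gas phase. Free energy, vibrations all harmonic, brings us to a 34.0 kcal/mol barrier above the reactant at its lowest located minimum, in free energy (harmonic, 1 atm) at ωB97M-V/def2-TZVP//B3LYP-D3(BJ)/def2-SVP in the gas phase. The treatment of low modes after Grimme gives each vibration an entropy between that of a harmonic oscillator and that of a free rotor, closer to the rotor the softer the vibration, while zero-point energy and enthalpy stay harmonic. Treated that way, the free energy gives a 34.2 kcal/mol barrier above the reactant at its lowest located minimum, in free energy (low modes after Grimme, 1 atm) at ωB97M-V/def2-TZVP//B3LYP-D3(BJ)/def2-SVP in the gas phase. The standard state is the next thing to change. Here we have a 34.0 kcal/mol barrier above the reactant at its lowest located minimum, in free energy (harmonic, 1 M) at ωB97M-V/def2-TZVP//B3LYP-D3(BJ)/def2-SVP in the gas phase and a 34.2 kcal/mol barrier above the reactant at its lowest located minimum, in free energy (low modes after Grimme, 1 M) at ωB97M-V/def2-TZVP//B3LYP-D3(BJ)/def2-SVP in the gas phase.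

Let us now hold the geometries and change the method. Side by side, one set of structures, the saddle point and the minima on both sides as optimised at B3LYP-D3(BJ)/def2-SVP, gives a barrier in electronic energy above the reactant at its lowest located minimum in the gas phase of 30.3 kcal/mol at B3LYP-D3(BJ)/def2-SVP, 29.9 kcal/mol at B3LYP/6-31G(d), 29.4 kcal/mol at B3LYP-D3(BJ)/6-31G(d), 37.6 kcal/mol at ωB97X-D/def2-SVP and 37.4 kcal/mol at ωB97M-V/def2-TZVP. Each of these has its shift against the geometry's own level. Taking them in turn, from B3LYP-D3(BJ)/def2-SVP to B3LYP/6-31G(d)//B3LYP-D3(BJ)/def2-SVP the barrier, counted from the reactant at its lowest located minimum, moves by 0.4 kcal/mol, which counts as about the same; both barriers are in electronic energy in the gas phase. Next, from B3LYP-D3(BJ)/def2-SVP to B3LYP-D3(BJ)/6-31G(d)//B3LYP-D3(BJ)/def2-SVP the barrier, counted from the reactant at its lowest located minimum, moves by 0.9 kcal/mol, which counts as about the same; both barriers are in electronic energy in the gas phase. Then from B3LYP-D3(BJ)/def2-SVP to ωB97X-D/def2-SVP//B3LYP-D3(BJ)/def2-SVP the barrier, counted from the reactant at its lowest located minimum, rises by 7.3 kcal/mol; both barriers are in electronic energy in the gas phase.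

Solvent models come at the end of our list. First, at B3LYP-D3(BJ)/def2-SVP, in electronic energy, a conductor-like polarizable continuum model of acetonitrile in place of the gas phase lowers the barrier, counted from the reactant at its lowest located minimum, by 1.3 kcal/mol. Second, at B3LYP-D3(BJ)/def2-SVP, in electronic energy, the SMD (solvation model based on density) continuum model of acetonitrile in place of the gas phase moves the barrier, counted from the reactant at its lowest located minimum, by 0.9 kcal/mol, which counts as about the same. Third, at B3LYP-D3(BJ)/def2-SVP, in electronic energy, a conductor-like polarizable continuum model of toluene in place of the gas phase moves the barrier, counted from the reactant at its lowest located minimum, by 0.6 kcal/mol, which counts as about the same. Fourth, at B3LYP-D3(BJ)/def2-SVP, in electronic energy, the SMD (solvation model based on density) continuum model of toluene in place of the gas phase moves the barrier, counted from the reactant at its lowest located minimum, by 0.5 kcal/mol, which counts as about the same.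

Where does the step lead, then? We note a reaction energy between the minima at the two ends of the path, in electronic energy at B3LYP-D3(BJ)/def2-SVP in the gas phase that comes to -10.1 kcal/mol. We end on a reaction energy between the minima at the two ends of the path, in electronic energy at ωB97M-V/def2-TZVP//B3LYP-D3(BJ)/def2-SVP in the gas phase that comes to -6.8 kcal/mol.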